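A forecaster working from structures alone could see the atoms, their connections, the bonds that change, the level and the medium, and could see no number of the calculation. The reaction as drawn is `COC(=O)[CH:7]=[C:9](C)C.C[C:10](=[O:5])[O:6][OH:2]>>COC(=O)[C@@H:7]1[C:9](C)(C)[O:2]1.C[C:10]([OH:5])=[O:6]`. As drawn, from left to right, this step is an epoxidation of an alkene by a peracid (the Prilezhaev reaction). Partner A is `COC(=O)[CH:7]=[C:9](C)C`, which bears C7 and C9, and partner B is `C[C:10](=[O:5])[O:6][OH:2]`, which bears O2, H2, O5, O6 and C10.

In partner A, C7 carries the ester group and C9 carries two methyl groups, and a double bond joins the two carbons. In partner B, O2 is the end oxygen of the peroxide unit and bears H2, while O6 links O2 to C10, which also carries the carbonyl oxygen O5. Three bonds form: C7-O2, C9-O2 and H2-O5. Two bonds break: O2-H2 and O2-O6. C7-C9 drops to a single bond, C10-O5 drops to a single bond, and O6-C10 rises to a double bond. The first product, `COC(=O)[C@H]1OC1(C)C`, holds a three-membered ring, and the second, `CC(=O)O`, is a carboxylic acid.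

The forecaster reasoned that the two methyl groups on C9 would feed electron density into the double bond. It reasoned that the ester group on C7 would pull density out of that same bond. The forecaster concluded that the alkene would stay a weaker nucleophile than a simple olefin of like substitution. The forecaster judged reduced nucleophilicity to be the main cost of the step, and it expected a barrier above that of a plain alkene. The forecaster reasoned that an alkene poor in electrons would place the transition state at a central position on the path. It expected the peroxide bond O2-O6 to be stretched well beyond its resting length at that point. It expected H2 to have begun leaving O2 and to stay closer to O2 than to O5.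

In the transition state computed here, the ester carbonyl group is s-cis to the reacting C7-C9 double bond. In the computed path the peroxide bond has O2-O6 at 1.43 Å at the reactant end of the path and O2-O6 at 1.85 Å at the transition state. The forecast of 1.85 Å for O2-O6 was exactly right, which counts as a hit. In the optimised structures the bond from O2 to the migrating hydrogen has O2-H2 at 0.99 Å at the reactant end of the path and O2-H2 at 1.02 Å at the transition state. The forecast of 1.10 Å for O2-H2 was 0.08 Å too long, which counts as a hit. On the receiving side, O2-H2 at the transition state, 1.02 Å, is shorter than H2-O5, 1.58 Å. Toward the alkene carbons, C7-O2 at the transition state, 2.09 Å, is longer than C9-O2, 2.00 Å.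

Energies are the next question. What follows is electronic energy at PBE0-D3(BJ)/def2-TZVP on geometries from B3LYP-D3(BJ)/def2-SVP in the gas phase wherever nothing else is named, with each barrier counted from the complex of the two partners. The step as a whole comes to a reaction energy of -53.2 kcal/mol in electronic energy between the minima at the two ends of the path at PBE0-D3(BJ)/def2-TZVP//B3LYP-D3(BJ)/def2-SVP in the gas phase. The climb comes out as a 22.1 kcal/mol barrier in electronic energy above the complex of the two partners at PBE0-D3(BJ)/def2-TZVP//B3LYP-D3(BJ)/def2-SVP in the gas phase. The blind forecast of 17.0 kcal/mol for the barrier in electronic energy above the complex of the two partners at PBE0-D3(BJ)/def2-TZVP//B3LYP-D3(BJ)/def2-SVP in the gas phase was 5.1 kcal/mol too low.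

The bonds themselves remain to be examined. By bond order is meant the Wiberg bond order in the IAO basis, by charge the IAO charge, at B3LYP-D3(BJ)/def2-SVP. Around O2, the bond order of C7-O2 at the transition state, 0.31, and that of C9-O2, 0.31, are about the same. The bond order of O2-O6 at the transition state, 0.50, is smaller than that of O2-H2, 0.69. Elsewhere in the reacting framework, the structure has a bond order of 1.33 for O6-C10 at the transition state, a bond order of 1.39 for C7-C9 and a bond order of 1.56 for C10-O5. For the links from O2 to the alkene, C7-O2 stands at 33% of its change in bond order, and C9-O2 stands at 35% of its change in bond order. At the peroxide bond, O2-O6 stands at 48% of its change in bond order. Of the two bonds to H2, H2-O5 stands at 16% of its change in bond order, and O2-H2 stands at 13% of its change in bond order. Along the path H2-O5 and O2-H2 change together. Along the path O2-O6 changes before O2-H2. As for the form of the path, along the path the bonds change in one stage. On average the several forming and breaking bonds stand at 29% of their change in bond order at the transition state. The blind forecast that the transition state would be central does not hold: the transition state is early.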